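`[CuH:1]<-1<-2(<-[CH2:2]=[CH:3]2CN([C@H]2c3ccccc3C(=O)CC2)C2CCCC2)<-[P](C)(CCC[P]1(C)C)C`

Next to Cu1 we find the hydrogen H1 and the alkene C2-C3, and we put the whole step on the board: `[CuH:1]<-1<-2(<-[CH2:2]=[CH:3]2CN([C@H]2c3ccccc3C(=O)CC2)C2CCCC2)<-[P](C)(CCC[P]1(C)C)C>>[Cu:1]<-1([CH2:2][CH2:3]CN([C@H]2c3ccccc3C(CC2)=O)C2CCCC2)<-[P](CCC[P]1(C)C)(C)C`. In the starting complex Cu1 holds bis(dimethylphosphino)propane. An arrow shows a ligand atom that lends electrons to the metal, and arrows from neighbouring carbons stand together for one side-on hold. Now we read outward from the metal. C2 is the terminal alkene carbon, and C3 is the inner one, carrying a methylene group that leads to a tertiary amine. That nitrogen also holds a cyclopentyl group and a tetralone, bonded through a stereocentre of the tetralone ring. In the end drawing, Cu1 holds C2 as an alkyl group, C3 carries the former H1, and the diphosphine stays on the metal.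

Which alkene carbon receives H1? The step is the shift of a hydride from copper to the inner carbon of a bound alkene. As the drawing has it, C3-H1 forms, and Cu1-H1 and Cu1-C3 break. What about the other way round? The direction of addition was set by the drawing and not found by the calculation, and the direction with Cu1 on C3 is not told here. Does another group of the molecule join in? No other reactive group of the molecule was tried. Which spin state do we carry along the path? The complex was taken as a singlet throughout. A neural network potential named OrbMol v2 yielded energies and coordinates; the potential was trained to reproduce ωB97M-V/def2-TZVPD, and a small network, taught at that level on copper hydride insertions that leave copper on the inner carbon and on like steps at other metals, but on none that leave copper on the end carbon, corrected both geometries and energies.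

Now we take the points in turn. How firmly does the metal keep H1 as the hydrogen sets off? In the first minimum Cu1-H1 is 1.60 Å, at the transition state 1.61 Å. What does Cu1 do with C3 on the way up? Cu1-C3 passes from 2.18 Å in the first minimum to 2.11 Å at the saddle. How far has H1 reached at the top? C3-H1 is 1.66 Å in the transition state. What happens to the alkene as H1 arrives? C3-C2 is 1.36 Å in the first minimum and 1.42 Å in the transition state. What can we say of the geometry at the far side? No bond lengths are given for the end, as too few were checked.

How tall is the climb, and where does the path end? Numbers mean gas-phase electronic energy, counted from the starting form. We climb a 12.1 kcal/mol barrier. The path was followed from one initial conformer. The second minimum sits 11.3 kcal/mol below the first. We also read 23.4 kcal/mol for the reverse step. One last note for the board: zero-point energy is not part of the electronic energies, and a hydrogen moves in this step.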